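`C[N+:8](=[CH2:1])[CH2-:6].Clc1cccc(C[C:5]#[CH:7])c1`

Notes on this step, for later. Start with the ylide partner. N8 carries a methyl group and stands between two methylene ends: C1, drawn with a double bond to the positively charged N8, and C6, drawn with a single bond to N8 and the negative charge on itself. Now the alkyne partner. C7 is its terminal carbon and bears a hydrogen. C5 is the internal carbon and bears a methylene link to a benzene ring, with chlorine meta to that link. C7 and C5 are drawn with a triple bond between them.

The step as drawn is `C[N+:8](=[CH2:1])[CH2-:6].Clc1cccc(C[C:5]#[CH:7])c1>>C[N:8]1[CH2:1][CH:7]=[C:5](Cc2cccc(Cl)c2)[CH2:6]1`. As drawn, from left to right, this step is a 1,3-dipolar cycloaddition of an azomethine ylide to an alkyne.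

Reading across the arrow, two bonds form, C1-C7 and C6-C5. C1 bonds to C7, the carbon with the hydrogen, and C6 bonds to C5, the carbon with the chlorinated benzyl group. C1-N8 drops to a single bond. C7 and C5 are drawn joined by a double bond on the right, with C7 still carrying its hydrogen and C5 its substituent. N8 keeps its methyl group and is drawn neutral on the right. The drawn product holds one new ring of five atoms: N8, C1, C7, C5 and C6.

For the numbers from here on, unless the sentence names something else, read every energy as electronic energy at B3LYP-D3(BJ)/def2-SVP in the gas phase and every barrier as measured from the complex of the two partners. The same goes for bonds: the charges are IAO charges and the bond orders are of Wiberg's kind, in the IAO basis.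

Now the path, from the reactant end. The atoms to watch are C1 and C7, and C6 and C5. 1% of the way along the stretch of the path in which the bonds change, the electronic energy at B3LYP-D3(BJ)/def2-SVP in the gas phase lies 1.5 kcal/mol above the complex of the two partners; C1-C7 measures 2.80 Å (bond order 0.08), C6-C5 measures 2.79 Å (0.07).

How high is the barrier to closing this ring? The calculation finds a barrier that comes to 3.1 kcal/mol above the complex of the two partners, in electronic energy at B3LYP-D3(BJ)/def2-SVP in the gas phase. Beside it stands a barrier that comes to 4.1 kcal/mol above the complex of the two partners, in electronic energy at ωB97M-V/def2-TZVP//B3LYP-D3(BJ)/def2-SVP in the gas phase.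

Where does the transition state lie along the stretch? The transition state comes at 23% of the stretch of the path in which the bonds change. How far have the bond changes come there? Judged by how far the bond changes have come at the transition state, 18% on average (under 40% early, over 60% late), the transition state is early; the per cent of the stretch says where it lies on the way, which is another measure. The path runs in one stage.

Where do C1-C7 and C6-C5 stand further down the path? 49% of the way along the stretch of the path in which the bonds change, the electronic energy at B3LYP-D3(BJ)/def2-SVP in the gas phase lies 5.2 kcal/mol below the complex of the two partners; C1-C7 measures 2.21 Å (bond order 0.53), C6-C5 measures 2.19 Å (0.51). From the point at 49% of that stretch the energy has 73.9 kcal/mol yet to fall to the minimum at the product end of the path. Then comes a reaction energy that comes to -79.1 kcal/mol between the minima at the two ends of the path, in electronic energy at B3LYP-D3(BJ)/def2-SVP in the gas phase.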